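Two molecules, one ring to close. The forecaster thought at once of a dipole adding across a double bond, with both new bonds made at a single saddle point. Let me lay out the structures before I follow that reasoning.

The whole change is `[CH2:3]=[CH2:5].CO[N:9]=[N+:4]=[N-:7]>>CO[N:9]1[N:4]=[N:7][CH2:3][CH2:5]1`. To fix the names: partner A is `CO[N:9]=[N+:4]=[N-:7]`, which bears N4, N7 and N9, and partner B is `[CH2:3]=[CH2:5]`, which bears C3 and C5. In partner A the three nitrogens stand in a row, with N4 in the middle. N9 carries the methoxy group through its oxygen. N7 is the free end and carries the formal negative charge, while N4 carries the formal positive one. Partner B is two methylene ends joined by a double bond, and nothing else. C3-N7 forms. C5-N9 forms. The product `CO[N:9]1[CH2:5][CH2:3][N:7]=[N:4]1` is a ring of five atoms: N9, N4, N7, C3, C5. The methoxy group stays on N9, outside the ring.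

Now the forecast. The forecaster reasoned that an alkene with no groups on C3 or C5 would leave the control to the azide. It reasoned that the oxygen next to N9 would push its lone pair into the nitrogen chain and pull inductively. That, it thought, should make N7 the more nucleophilic end (a mistake, since an azide's nucleophilic end is the substituted nitrogen, here N9), and it should make the dipole somewhat more reactive toward a plain alkene than a simple alkyl azide would be. The forecaster concluded that the barrier would lie near the lower end of what additions of this kind cost.

On geometry, the forecaster pictured both new bonds as long at the saddle point. It reasoned that the two molecules would meet while neither had yet been distorted much. It expected C3-N7 to be the shorter and more developed of the two, since N7 was thought to be the open and, mistakenly, the nucleophilic end. C5-N9 should then be the longer one, because N9 was thought to be encumbered by its methoxy group and, by the same mistake, less nucleophilic. As for the position of the saddle point, the forecaster argued from a moderate barrier, from a large expected release of energy and from bonds still extended. Its guess was a central transition state.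

That is the forecast. I turn to the calculation, and I start with the geometry. The reacting atoms form a ring of five atoms at the saddle point. What is the distance at the free end of the nitrogen chain? The optimised structure shows C3-N7 measuring 2.21 Å at the transition state. For that distance, the forecast of 2.12 Å for C3-N7 came out 0.09 Å too short, which counts as a hit. The product end of the path has C3-N7 measuring 1.49 Å at the product end of the path.

Next the substituted end. Here I find C5-N9 measuring 2.20 Å at the transition state. The forecast of 2.28 Å for C5-N9 came out 0.08 Å too long, which counts as a hit. This bond finishes with C5-N9 measuring 1.47 Å at the product end of the path. Side by side, C3-N7 at the transition state, 2.21 Å, and C5-N9, 2.20 Å, are about the same.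

How high is the climb? A convention before any energy: the level is M06-2X/def2-TZVP//B3LYP-D3(BJ)/def2-SVP in the gas phase and the energies are given in electronic energy, unless something else is named; a barrier is counted from the separated molecules. One other functional on the same geometry gives a barrier of 14.7 kcal/mol in electronic energy above the separated molecules at ωB97M-V/def2-TZVP//B3LYP-D3(BJ)/def2-SVP in the gas phase. The reference value is a barrier of 16.3 kcal/mol in electronic energy above the separated molecules at M06-2X/def2-TZVP//B3LYP-D3(BJ)/def2-SVP in the gas phase. On the energy, the blind forecast of 17.0 kcal/mol for the barrier in electronic energy above the separated molecules at M06-2X/def2-TZVP//B3LYP-D3(BJ)/def2-SVP in the gas phase came out 0.7 kcal/mol too high, which counts as a hit.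

What remains is how far the bonds have come at the saddle point. I need definitions here: the charges are IAO charges and the bond orders are of Wiberg's kind, in the IAO basis, at B3LYP-D3(BJ)/def2-SVP. In bond order, C3-N7 has made 32% of its change in bond order at the transition state, and C5-N9 has made 30% of its change in bond order. Over the pair, the two forming bonds have made 31% of their change in bond order on average. The alkene carries a C5-C3 bond order of 1.64. In the nitrogen chain I read an N4-N7 bond order of 2.15 and an N9-N4 bond order of 1.34. Concerning the place of the saddle point on the path, the blind forecast that the transition state would be central does not hold: the transition state is early.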